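The forecaster could see the structures, the bonds that change, the level and the medium, and it could see no number of the calculation. The reaction as drawn is `[BH3-:1][NH3+:6].COC(OC)[C:3](C(F)F)=[O:4]>>[BH2:1][NH2:6].COC(OC)[C@@H:3](C(F)F)[OH:4]`. The step drawn here, read from left to right, is a transfer of two hydrogens from an amine borane to a carbonyl group. Partner A is `[BH3-:1][NH3+:6]`, which bears B1, N6, H1 and H6, and partner B is `COC(OC)[C:3](=[O:4])C(F)F`, which bears C3 and O4.

In partner A, B1 carries H1, N6 carries H6, and B1 and N6 are bonded to each other. In partner B, C3 is double-bonded to O4 and also carries a difluoromethyl group and a dimethoxymethyl group. Reading the drawing from left to right, H1 leaves B1 for C3 and H6 leaves N6 for O4. Two bonds form, H1-C3 and H6-O4, and two break, B1-H1 and H6-N6, while C3-O4 drops to a single bond. B1 and N6 stay bonded in the product, and so do C3 and O4.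

From these structures the forecaster reasoned that the two fluorines would pull electron density out of the carbonyl group and make C3 more electrophilic. It reasoned that the dimethoxymethyl group would withdraw electron density too, though less strongly. The forecaster argued that both groups should weaken the carbon-oxygen pi bond and make the reduction more exergonic than for a simple dialkyl ketone. The transition state should therefore lie toward the reactant side, and the forecaster concluded that it should be early. A B1-H1 bond stretched only mildly would go with that picture, and the forecaster expected H1-C3 to be still long at that point. For the barrier the forecaster pictured the electronic cost of the cyclic transfer to an activated ketone as one part. It reasoned that bringing two molecules into one ordered ring would add an entropic penalty as the other part.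

Now the energies. Energies are given in free energy (harmonic, 1 M) at M06-2X/def2-TZVP//B3LYP-D3(BJ)/def2-SVP in the gas phase, unless something else is named, and a barrier is counted from the separated molecules. Across the whole step lies a reaction energy of -32.6 kcal/mol in free energy (harmonic, 1 M) between the separate, relaxed molecules of the two sides at M06-2X/def2-TZVP//B3LYP-D3(BJ)/def2-SVP in the gas phase. The path has a single stage. On the geometries optimised at B3LYP-D3(BJ)/def2-SVP, the saddle point's and those of the minima on both sides, the barrier in free energy (harmonic, 1 M) above the separated molecules in the gas phase comes to 5.2 kcal/mol at B3LYP-D3(BJ)/def2-TZVP, 2.4 kcal/mol at PBE0-D3(BJ)/def2-TZVP and 5.0 kcal/mol at M06-2X/def2-TZVP. The blind forecast of 27.0 kcal/mol for the barrier in free energy (harmonic, 1 M) above the separated molecules at M06-2X/def2-TZVP//B3LYP-D3(BJ)/def2-SVP in the gas phase came out 22.0 kcal/mol too high.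

The saddle point can also be taken apart into its two molecules. One entry is an electronic distortion energy of partner A of 13.7 kcal/mol at B3LYP-D3(BJ)/def2-SVP in the gas phase. The other is an electronic distortion energy of partner B of 12.7 kcal/mol at B3LYP-D3(BJ)/def2-SVP in the gas phase. Against both stands an electronic interaction energy of -36.9 kcal/mol between the two distorted partners at the transition state at B3LYP-D3(BJ)/def2-SVP in the gas phase.

The optimised saddle point has a single imaginary frequency of 490i cm-1. H1-C3 makes up 59% of the stretching of the four forming and breaking bonds in the imaginary mode, and B1-H1 makes up 15% of the stretching of the four forming and breaking bonds in the imaginary mode. H6-O4 makes up 20% of the stretching of the four forming and breaking bonds in the imaginary mode, and H6-N6 makes up 5% of the stretching of the four forming and breaking bonds in the imaginary mode.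

The geometry can be followed one hydrogen at a time. At boron, H1 begins with a B1-H1 distance of 1.23 Å at the reactant end of the path, and the saddle point has a B1-H1 distance of 1.35 Å at the transition state. The forecast of 1.33 Å for B1-H1 came out 0.02 Å too short, which counts as a hit. At carbon, the optimised structure has an H1-C3 distance of 1.41 Å. The forecast of 1.50 Å for H1-C3 came out 0.09 Å too long, which counts as a hit. The new bond settles at an H1-C3 distance of 1.11 Å at the product end of the path. The other hydrogen, H6, shows an H6-N6 distance of 1.02 Å at the reactant end of the path and an H6-N6 distance of 1.10 Å at the transition state. On the oxygen side come an H6-O4 distance of 1.48 Å and an H6-O4 distance of 0.97 Å at the product end of the path.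

How far have the bonds come at the saddle point? The charges are IAO charges and the bond orders are of Wiberg's kind, in the IAO basis, at B3LYP-D3(BJ)/def2-SVP. The bond order of H1-C3 at the transition state, 0.38, is larger than that of H6-O4, 0.21, and the bond order of B1-H1 at the transition state, 0.53, is smaller than that of H6-N6, 0.68. Beside these four stand a bond order of 1.43 for C3-O4 at the transition state and a bond order of 0.88 for B1-N6. H1-C3 has made 41% of its change in bond order, and B1-H1 has made 44% of its change in bond order. H6-O4 has made 26% of its change in bond order, and H6-N6 has made 26% of its change in bond order. At the transition state, H6-N6 is less advanced than B1-H1, and B1-H1 is further along than H6-O4 at the transition state. The four forming and breaking bonds have made 34% of their change in bond order on average at the transition state. The blind forecast that the transition state would be early holds: this is an early transition state.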